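What the forecaster could see was the pair of structures and which bonds change; it could see no number from the calculation. This is the step as drawn: `O=[N+]([O-])c1ccc([C@@H:7]([O:5][CH:4]=[CH2:1])[CH:8]=[CH2:3])cc1>>O=[N+]([O-])c1ccc(/[CH:7]=[CH:8]/[CH2:3][CH2:1][CH:4]=[O:5])cc1`. As drawn, from left to right, this step is a Claisen-type [3,3]-sigmatropic rearrangement of an allyl vinyl or allyl aryl ether, sulfide or amine.

Take the left side as a chemist would. O5 links two carbons. One is C4, which carries a double bond to C1. The other is C7, which bears a hydrogen, a benzene ring with a nitro group at the opposite ring position, and C8, and C8 is double-bonded to C3. C1 and C3 stand at the two ends of a six-atom chain: C1, C4, O5, C7, C8, C3. On the right, C1-C3 has formed and O5-C7 has broken. C4-O5 rises to a double bond and C7-C8 rises to a double bond, which leaves an aldehyde at one end of the chain and a trans alkene next to the ring at the other. C1-C4 drops to a single bond, and C8-C3 drops to a single bond.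

The forecaster reasoned that the main feature was the breaking bond at C7 next to the ring. It reasoned that cleavage there would be eased because positive or radical character on C7 could spread into the ring. It thought that the nitro group would discourage full cationic character on C7 and would leave most of that help in place. The forecaster concluded that the barrier should be eased by the ring. The forecaster expected O5-C7 to be clearly stretched at the saddle point, and it expected C1-C3 to be still long. The forecaster judged the transition state early because it reasoned that the carbon-oxygen bond would be on its way to breaking and that the conjugated product would lie strongly downhill.

Now to the calculation, starting with the energies: unless something else is named, barriers are counted from the minimum at the reactant end of the path and given in electronic energy, in the gas phase, at ωB97M-V/def2-TZVP//B3LYP-D3(BJ)/def2-SVP. The climb over the saddle point comes to a 29.0 kcal/mol barrier in electronic energy above the minimum at the reactant end of the path at ωB97M-V/def2-TZVP//B3LYP-D3(BJ)/def2-SVP in the gas phase. The blind forecast of 26.0 kcal/mol for the barrier in electronic energy above the minimum at the reactant end of the path at ωB97M-V/def2-TZVP//B3LYP-D3(BJ)/def2-SVP in the gas phase turned out 3.0 kcal/mol too low. At the far side of the path lies a reaction energy of -20.0 kcal/mol in electronic energy between the minima at the two ends of the path at ωB97M-V/def2-TZVP//B3LYP-D3(BJ)/def2-SVP in the gas phase.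

Next comes the structure at the top of the climb. The optimised saddle point has a single imaginary frequency of 368i cm-1, and its reacting atoms form a ring of six atoms in the chair shape. Of the stretching of the two forming and breaking bonds in the imaginary mode, O5-C7 makes up 54%.

Take the breaking bond. It begins as O5-C7 at 1.42 Å at the reactant end of the path. The saddle point has O5-C7 at 1.94 Å at the transition state; the forecast of 2.02 Å for O5-C7 turned out 0.08 Å too long, which counts as a hit.

The new bond ends as C1-C3 at 1.54 Å at the product end of the path. Back at the saddle point, the calculation has C1-C3 at 2.49 Å at the transition state. The forecast of 2.30 Å for C1-C3 turned out 0.19 Å too short.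

Lengths alone leave open how far each bond has come, so bond orders are the next thing to read. By bond order is meant the Wiberg bond order in the IAO basis, by charge the IAO charge, at B3LYP-D3(BJ)/def2-SVP. Here stand C1-C3 with a bond order of 0.24 at the transition state and O5-C7 with a bond order of 0.42. On the vinyl part of the ring stand C4-O5 with a bond order of 1.36 and C1-C4 with a bond order of 1.57. On the allyl part stand C7-C8 with a bond order of 1.30 and C8-C3 with a bond order of 1.62. Along the path the bonds change in one stage. C1-C3 has made 25% of its change in bond order at the transition state, and O5-C7 has made 55% of its change in bond order. On average the two forming and breaking bonds stand at 40% of their change in bond order. As for the look of the saddle point as a whole, the blind forecast that the transition state would be early does not hold: the transition state is central.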